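Let us begin with what the forecaster could see: the structures, the bonds that change, the level and the medium, and nothing else. It had no number of the calculation, neither an energy nor a length. We put the step on the board as it was given: `COCC[C:9]#[CH:3].C[BH:6]C>>COCC/[CH:9]=[CH:3]/[B:6](C)C`.

As drawn, from left to right, this step is a hydroboration of an alkyne by a free monomeric borane, boron and hydrogen adding to one side over four centres.

Partner A is `[CH:3]#[C:9]CCOC`, which bears C3 and C9, and partner B is `C[BH:6]C`, which bears H6 and B6.

Let us read the drawing slowly. C3 is the terminal carbon of the alkyne. C9 is the internal one, and it carries the chain that ends in a methoxy group. B6 carries two methyl groups and H6. C3-B6 forms, C9-H6 forms, and B6-H6 breaks. C3 and C9 share a triple bond on the left of the arrow and a double bond on the right.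

Now we follow the forecaster's reasoning from those structures. The forecaster reasoned that the empty orbital on B6 would accept electron density from the triple bond while H6 would be delivered to C9. It reasoned that the two methyl groups would make boron a poorer electrophile and raise the barrier somewhat. The forecaster expected the electron-rich triple bond to keep that barrier in check, and it expected the barrier to stay positive above the separated molecules. The forecaster reasoned that boron-carbon bonding would lead and that hydrogen transfer would lag. The forecaster concluded that the transition state would be early. It expected B6-H6 to be stretched only somewhat at that point, and it expected C9-H6 to be still long and weak.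

Let us turn to the calculation, and to the energy of the climb. Energies are given in electronic energy at M06-2X/def2-TZVP//B3LYP-D3(BJ)/def2-SVP in the gas phase, unless something else is named, and a barrier is counted from the separated molecules.

For this step we arrive at a barrier in electronic energy above the separated molecules at M06-2X/def2-TZVP//B3LYP-D3(BJ)/def2-SVP in the gas phase that comes to 2.4 kcal/mol.

The blind forecast of 5.5 kcal/mol for the barrier in electronic energy above the separated molecules at M06-2X/def2-TZVP//B3LYP-D3(BJ)/def2-SVP in the gas phase came out 3.1 kcal/mol too high.

Across the whole step we then have a reaction energy of -47.7 kcal/mol in electronic energy between the separate, relaxed molecules of the two sides at M06-2X/def2-TZVP//B3LYP-D3(BJ)/def2-SVP in the gas phase.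

We can ask what each partner pays to reach the saddle-point geometry. The electronic distortion energy of partner B at B3LYP-D3(BJ)/def2-SVP in the gas phase, 20.7 kcal/mol, is larger than that of partner A, 7.9 kcal/mol. On the other side of the ledger stands an electronic interaction energy of -28.4 kcal/mol between the two distorted partners at the transition state at B3LYP-D3(BJ)/def2-SVP in the gas phase. Which pair of frontier orbitals lies closer? The gap from the HOMO of partner A to the LUMO of partner B at B3LYP-D3(BJ)/def2-SVP, 6.5 eV, is smaller than the gap from the HOMO of partner B to the LUMO of partner A at B3LYP-D3(BJ)/def2-SVP, 9.5 eV.

Now the geometry of the saddle point, which has a single imaginary frequency of 346i cm-1. C9-H6 makes up 88% of the stretching of the three forming and breaking bonds in the imaginary mode. For the boron-carbon bond the optimised structures have C3-B6 measuring 1.75 Å at the transition state and C3-B6 measuring 1.56 Å at the product end of the path.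

Taking the boron-hydrogen bond next, we read B6-H6 measuring 1.21 Å at the reactant end of the path and B6-H6 measuring 1.25 Å at the transition state.

The forecast of 1.32 Å for B6-H6 came out 0.07 Å too long, which counts as a hit.

On the carbon that receives the hydrogen, we have C9-H6 measuring 1.10 Å at the product end of the path and C9-H6 measuring 1.85 Å at the transition state.

The forecast of 1.70 Å for C9-H6 came out 0.15 Å too short.

One definition for what comes next: by bond order is meant the Wiberg bond order in the IAO basis, by charge the IAO charge, at B3LYP-D3(BJ)/def2-SVP. At the saddle point we can write a bond order of 0.58 for C3-B6 at the transition state and a bond order of 0.13 for C9-H6 on the board. C3-B6 has made 52% of its change in bond order, and C9-H6 has made 13% of its change in bond order. B6-H6 has made 21% of its change in bond order. On average the three forming and breaking bonds stand at 29% of their change in bond order.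

The blind forecast that the transition state would be early holds: this is an early transition state.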